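What does the barrier of `c1ccc(/[CH:2]=[CH:5]/[CH2:6][SiH3:4])cc1>>c1ccc([C@H:2]([SiH3:4])[CH:5]=[CH2:6])cc1` do when the same geometries go through two kinds of calculation, and what can I carry over to a next step of the same class?

Start at silicon: Si4-C2 forms and Si4-C6 breaks. As drawn, from left to right, this step is a 1,3-silyl shift of an allylsilane. Inside the three-carbon chain, C6-C5 rises to a double bond and C5-C2 drops to a single bond.

Now look at what sits on each reacting atom in the reactant. C2 carries a phenyl ring and one hydrogen, and its double bond joins it to C5. C5 carries one hydrogen and is joined to C6 by a single bond. C6 is a methylene carbon, and it bears the silyl group through Si4. The double bond between C2 and C5 is drawn trans, with the phenyl ring at one end and C6 at the other. Si4 carries three hydrogens, and it keeps all three on both sides of the arrow. The silyl group leaves one end of the chain and ends up on the other, and C5, the middle carbon, holds no bond to Si4 on either side as drawn. The reactant has no stereocentre.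

The product has a new bond from Si4 to C2 and a new terminal double bond between C5 and C6, which stands clear of the phenyl ring. C2 now bears the phenyl ring, the silyl group, one hydrogen and C5, four different groups, and it is drawn as a stereocentre of one definite configuration.

Electronic energies in the gas phase, barriers from the reactant at its lowest located minimum; both levels on geometries from B3LYP-D3(BJ)/def2-SVP. 45.3 kcal/mol at M06-2X/def2-TZVP, 47.3 kcal/mol at ωB97M-V/def2-TZVP: this step's barrier moves by +2.0 kcal/mol between the two. The class's own record, 138 steps computed alike: a median move of +1.5 kcal/mol, eight of ten from +1.1 kcal/mol to +2.0 kcal/mol: this step lies at the upper edge of that span. A next step of this class computed alike: its barrier at M06-2X/def2-TZVP plus the class's median, give or take 0.5 kcal/mol, is what to expect at ωB97M-V/def2-TZVP: it held in eight of ten or more of these steps. For this step too the sum came within the allowance: 46.8 kcal/mol, 0.5 kcal/mol from its barrier at ωB97M-V/def2-TZVP; without the median added the miss is 2.0 kcal/mol; this step is itself among the 138 steps counted.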